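Every bond stays the same on both sides of this step, and the end is drawn just like the start.

`[c:6]1(O[CH3:1])c2CCCC(C)(C)c2c[cH:10][c:11]1-[c:8]1[o:3]cc([c:7]1[CH2:2][OH:4])C`

You asked what it costs to swing the furan ring past the benzene ring. The step is a rotation around the bond between two aromatic rings, through the plane. The moving part is C11-C8, the bond joining furan carbon C8 to benzene carbon C11. The furan ring also holds a methyl group on the carbon beside C7, and the benzene ring carries a fused saturated ring with a pair of methyl groups on one carbon. C2 holds the hydroxyl oxygen O4 and the hydrogen H2. Around C11-C8, C7 bears a methylene carbon, O3 is bare, C6 bears a methoxy group and C10 bears a hydrogen. Going through the plane brings C6 past O3 and C10 past C7. Behind both geometries and energies stands OrbMol v2 (a neural network potential).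

The forecaster pictured the flat form, with O3 beside the ether oxygen on C6 and H10 on C10 facing the hydroxymethyl carbon on C7. The forecaster judged that the furan ring splayed its substituents outward, leaving neither contact a hard collision and making this passage far milder than in a biaryl crowded at its ortho positions. The contact between H10 and the hydroxymethyl group seemed the main steric cost, as the hydroxyl could rotate away while the methylene stayed in the plane. The ether group, hemmed in by the fused saturated ring, was thought to stand out of the aryl plane, which took its methyl off the path but left the oxygen lone pairs aimed at O3. Conjugation regained in the flat form was credited with paying back a little. The forecaster also pictured a twisted start in which the hydroxymethyl group reached the ether oxygen on C6 through a hydrogen bond. Passing through the flat form broke that bond, the hydroxyl only partly made up for it by turning towards O3 or the aryl face, and the forecaster added this loss to the steric cost.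

Now for what came out, geometry first and energy after. The potential was trained to match ωB97M-V in def2-TZVPD. The twist of one ring against the other is about 55° before the turn, 2° at the saddle and about 50° after the turn. The guess for the twist at the start, 50°, lay about 5° too narrow. At the saddle point the dihedral angle C6-C11-C8-C7 comes to 177°. C11-C8 is 1.47 Å at all three points. At the saddle point the angle C11-C8-C7 comes to 133°; it is 132° before the turn and 131° after the turn. Where C6 passes O3, the nearest approach is H1···O3 at 2.51 Å, and where C10 passes C7, H10···H2 closes to 1.96 Å in the transition structure. The torsion angle C8-C7-C2-O4 is -73° in the transition structure, and a turn about C7-C2 comes with the motion.

Gas-phase electronic energy is meant, measured from the starting form. The answer to your question is a climb of 3.8 kcal/mol to the saddle point. The path started from one starting conformer. The end minus the start comes to 0.6 kcal/mol, and the two count as level. On the barrier the forecaster offered 6.0 kcal/mol, which is 2.2 kcal/mol too high. Only this passage was computed, not the one that brings C6 past C7.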